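Let us put the step on the board and read it from the left: `C1C[C:6](=[O+:7][O-:3])C1.Fc1cccc(C[OH:5])c1>>Fc1cccc(C[O:5][C:6]2([O:7][OH:3])CCC2)c1`. As drawn, from left to right, this step is an addition of the O-H bond of a single water or alcohol molecule across a carbonyl oxide, computed in the gas phase. Partner A is `[O-:3][O+:7]=[C:6]1CCC1`, which bears O3, C6 and O7, and partner B is `[OH:5]Cc1cccc(F)c1`, which bears O5 and H5.

Partner A carries a four-membered carbon ring. C6 belongs to that ring, has a methylene group on either side, and is double-bonded to O7. O7 bears the formal plus charge, and the terminal O3 bears the formal minus charge. In partner B, O5 sits on a methylene group attached to a benzene ring, with a fluorine meta to that arm, and H5 is the hydroxyl hydrogen on O5.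

Now we read across the arrow. Two bonds form, C6-O5 and O3-H5, and one breaks, O5-H5. In the same step, C6-O7 drops to a single bond. That leaves us with questions. How far has each of these bonds come at the saddle point? How do the two bonds to H5 relate along the path? Which partner gives electrons? How high is the climb, and where does the step end?

We begin with the geometry. The saddle point has a single imaginary frequency of 520i cm-1, and the calculation finds lengths of 2.08 Å for C6-O5 and 1.38 Å for O3-H5 and 1.11 Å for O5-H5 at the transition state. For scale, the ends of the path have O5-H5 at 0.99 Å at the reactant end of the path and C6-O5 at 1.41 Å at the product end of the path, with O3-H5 at 0.98 Å.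

To put progress on a common footing, we turn to bond orders: the bond orders are of Wiberg's kind, in the IAO basis and the charges are IAO charges, at B3LYP-D3(BJ)/def2-SVP. Here the three forming and breaking bonds have made 27% of their change in bond order on average at the transition state, and this is an early transition state. For the pair of bonds at H5, O3-H5 and O5-H5 are about equally far along at the transition state, and along the path O3-H5 and O5-H5 change together. Overall, the path runs in one stage. Within the imaginary mode, O3-H5 makes up 61% of the stretching of the three forming and breaking bonds in the imaginary mode.

What about the flow of electrons? In the frontier orbitals, the gap from the HOMO of partner A to the LUMO of partner B at B3LYP-D3(BJ)/def2-SVP, 5.4 eV, is larger than the gap from the HOMO of partner B to the LUMO of partner A at B3LYP-D3(BJ)/def2-SVP, 5.0 eV. The saddle point itself carries a net charge of 0.01 e on partner A at the transition state and a net charge of -0.01 e on partner B at the transition state.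

That brings us to the energies. Here, what follows is free energy (low modes after Grimme, 1 M) at M06-2X/def2-TZVP on geometries from B3LYP-D3(BJ)/def2-SVP in the gas phase, with each barrier counted from the separated molecules, wherever nothing else is named. The climb comes out as a 3.9 kcal/mol barrier in free energy (low modes after Grimme, 1 M) above the separated molecules at M06-2X/def2-TZVP//B3LYP-D3(BJ)/def2-SVP in the gas phase. The step closes with a reaction energy that comes to -36.8 kcal/mol in free energy (low modes after Grimme, 1 M) between the separate, relaxed molecules of the two sides at M06-2X/def2-TZVP//B3LYP-D3(BJ)/def2-SVP in the gas phase.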